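The groups at the reacting atoms can be read off the reaction as drawn, `CC(=O)c1ccc([N:7]2[CH2:3][CH2:2][C:4]2=O)cc1>>CC(=O)c1ccc([N:7]=[C:4]=O)cc1.[CH2:3]=[CH2:2]`. The step drawn here, read from left to right, is a [2+2] cycloreversion of a beta-lactam to an alkene and an isocyanate.

The reactant holds a four-membered ring in which N7 is bonded to C3 and C4, and C2 is bonded to C3 and C4. N7 is the ring nitrogen, and its one substituent outside the ring is a benzene ring attached through a ring carbon. The position para to N7 on that benzene ring bears an acetyl group, whose carbonyl carbon carries a methyl group. C4 is the carbonyl carbon of the four-membered ring: it bears a doubly bonded oxygen and stands directly on N7, and these atoms make up the amide linkage of the lactam. C2 and C3 are methylene carbons, each with two hydrogens and no substituent. The reactant thus contains two carbonyl groups, one in the ring and one in the acetyl group, and the bonds of the acetyl group stand outside the list of bonds that change.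

There is one reactant and there are two products, and every atom of the reactant appears in one of the two. Two bonds of the ring break: C2-C4 and C3-N7. These two bonds lie on opposite sides of the ring and share no atom. The other two ring bonds stay in place, and each of them rises to a double bond. C2-C3 is now the double bond of ethene, whose two carbons bear their four hydrogens and nothing else. N7-C4 is now a double bond of the aryl isocyanate: C4 bears two double bonds, one to N7 and one to its oxygen, and N7 bears the aryl group, with the acetyl group still para to it.

B3LYP-D3(BJ)/def2-SVP for energies, geometries and harmonic frequencies alike, an ideal gas at 298.15 K and 1 atm; in this class one molecule passes through the saddle point, and barriers count from the reactant at its lowest located minimum. A Gibbs free energy of activation adds to the electronic barrier the changes in zero-point energy, thermal enthalpy and, times minus the temperature, entropy. 58.5 kcal/mol in electronic energy, 53.9 kcal/mol in free energy: a correction of -4.6 kcal/mol. One molecule keeps its translation and nearly all its rotation: the entropy term alone comes to -1.7 kcal/mol. Four in five of 43 counted reactions of the class show a correction from -4.8 kcal/mol to -2.3 kcal/mol, median -3.8 kcal/mol; here it lies inside that range. What to try on a further reaction of the class: take off 3.8 kcal/mol, allow a margin of 1.5 kcal/mol; at least four cases in five stayed inside that. Here: 58.5 kcal/mol less 3.8 kcal/mol leaves 54.7 kcal/mol, against 53.9 kcal/mol computed: 0.8 kcal/mol apart, inside the margin.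

How often such an estimate holds was counted on some computed cases of the class; for further cases it may hold less often.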